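I start with the drawing: `C/[CH:9]=[CH:1]/[CH-:4][N+:6](c1cccnc1)=[CH2:8]>>C[C@H:9]1[CH2:8][N:6](c2cccnc2)[CH:4]=[CH:1]1`. N6 carries the formal plus charge and a pyridine ring. C8 is a bare methylene end, double-bonded to N6. C4 is bonded to N6, holds one hydrogen and carries the formal minus charge. C1 is joined to C4 and double-bonded to C9. C9 bears a methyl group. That is all the substitution there is: one ring on N6, one methyl group on C9.

The step drawn here, read from left to right, is a 1,5-electrocyclisation of a C-vinyl azomethine ylide.

I walk the chain: C8, N6, C4, C1, C9. Its two ends are C8 and C9, so joining them closes a ring. C8-C9 forms. The product holds a five-membered ring with one nitrogen in it. I check the other bonds in the drawing. N6-C8 drops to a single bond. C1-C9 drops to a single bond. C4-C1 rises to a double bond. In the product N6 and C4 carry no formal charge, and C9 is a stereocentre. The pyridine ring is drawn alike on both sides.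

That is the bookkeeping done. Now I fix the terms for the numbers. Unless the sentence names something else, read every energy as electronic energy at B3LYP-D3(BJ)/def2-SVP in the gas phase and every barrier as measured from the minimum at the reactant end of the path. The charges are IAO charges and the bond orders are of Wiberg's kind, in the IAO basis. I have three things to settle: where the transition state lies, how high it stands, and how far C8-C9 has come there. The path runs in one stage.

Where does the transition state lie? The transition state comes at 43% of the stretch of the path in which the bonds change.

How high does the path climb? The calculation gives a barrier that comes to 8.5 kcal/mol in electronic energy above the minimum at the reactant end of the path at B3LYP-D3(BJ)/def2-SVP in the gas phase. Beside it stands a barrier that comes to 8.0 kcal/mol in electronic energy above the minimum at the reactant end of the path at ωB97M-V/def2-TZVP//B3LYP-D3(BJ)/def2-SVP in the gas phase.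

How far has C8-C9 come at the saddle point? At the transition state the forming bond stands at 30% of its change in bond order; under 40% counts as early and over 60% as late, so it is early; the per cent of the stretch measures something else, the place on the way.

Now I follow the path, with my eye on C8-C9. The point at 50% of the stretch of the path in which the bonds change has an electronic energy at B3LYP-D3(BJ)/def2-SVP in the gas phase of 8.0 kcal/mol above the minimum at the reactant end of the path, with 2.41 Å for C8-C9 (bond order 0.51).

Where does C8-C9 stand midway in its change? C8-C9 reaches half of its change at 56% of the stretch of the path in which the bonds change.

I go on and look at C8-C9 once more. The point at 98% of the stretch of the path in which the bonds change has an electronic energy at B3LYP-D3(BJ)/def2-SVP in the gas phase of 19.9 kcal/mol below the minimum at the reactant end of the path, with 1.74 Å for C8-C9 (bond order 0.94).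

The point at 98% of that stretch is not the path's end: its energy stands 23.1 kcal/mol above the minimum at the product end of the path. The step comes with a -43.0 kcal/mol reaction energy in electronic energy between the minima at the two ends of the path at B3LYP-D3(BJ)/def2-SVP in the gas phase.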